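Here is the step as you find it drawn: `C1CC([C:9]#[N+:2][S-:1])C1.FC(F)(F)[C:8]#[CH:3]>>FC(F)(F)[c:8]1[c:9](C2CCC2)[n:2][s:1][cH:3]1`. Which groups sit on the reacting atoms? A cyclobutyl group sits on C9, a trifluoromethyl group sits on C8, and C3 carries a hydrogen. The step drawn here, read from left to right, is a 1,3-dipolar cycloaddition of a nitrile sulfide to an alkyne.

Take the left side molecule by molecule. In the nitrile sulfide `[S-:1][N+:2]#[C:9]C1CCC1`, you read a chain of three atoms: C9 is triple-bonded to N2, and N2 is bonded to S1. The formal plus charge stands on N2 and the formal minus charge on S1. In the alkyne `[CH:3]#[C:8]C(F)(F)F`, C8 and C3 share the triple bond, and C3 is the end of the chain.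

What stands on the right? One molecule, `FC(F)(F)c1csnc1C1CCC1`, with a five-membered ring and no formal charge.

Which bonds are new? Two bonds form. C9-C8 joins the carbon of the nitrile sulfide to the carbon bearing the trifluoromethyl group, and S1-C3 joins the sulfur to the carbon bearing the hydrogen.

And which are gone? No atom leaves its partner, but the triple bonds are gone: C9-N2 and C8-C3 are now bonds of the ring.

The two levels differ in how the energy is computed, not in the structures: the geometries are those of B3LYP-D3(BJ)/def2-SVP; each reaction energy is taken between the separate, relaxed molecules of the two sides; all energies are electronic energies in the gas phase. This step's reaction energy is -88.2 kcal/mol at B3LYP-D3(BJ)/def2-SVP and -92.7 kcal/mol at ωB97M-V/def2-TZVP; that is a shift of -4.5 kcal/mol. Among the 396 steps counted for this class, the shift has its median at -6.5 kcal/mol; -8.3 kcal/mol to -4.7 kcal/mol holds eight of ten; among those counted, this step lies over that span. For a further step of this class, the reaction energy at ωB97M-V/def2-TZVP is estimated as the one at B3LYP-D3(BJ)/def2-SVP less 6.5 kcal/mol, with a margin of 1.8 kcal/mol, as far as that span reaches from the median; what the margin covers is the shift's spread among the counted steps, not the error of either level. Worked on this step, -88.2 kcal/mol less 6.5 kcal/mol makes -94.7 kcal/mol, against -92.7 kcal/mol at ωB97M-V/def2-TZVP, 2.0 kcal/mol away, outside the margin.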